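In the drawing `C/[N:4]=[C:5](CC#N)/[CH:7]=[CH:9]\[O:2][SiH:1](C)C>>C[N:4](/[C:5](CC#N)=[CH:7]\[CH:9]=[O:2])[SiH:1](C)C`, the silicon atom Si1 sits on O2 and bears one hydrogen and two methyl groups, N4 bears a methyl group, and C5, next to N4, bears a cyanomethyl group. As drawn, from left to right, this step is a 1,5-shift of a silyl group from oxygen to nitrogen. The reactant is an open chain: an imine at N4 and C5, joined through C5-C7 to a silyl enol ether at C7, C9 and O2. C7 and C9 each bear one hydrogen. The cyano group stands at the far end of the methylene group on C5, outside the path of the silyl group. The chain N4, C5, C7, C9, O2 has five atoms, with N4 and O2 at its ends. N4-Si1 forms and O2-Si1 breaks. Along the chain, N4-C5 drops to a single bond, C5-C7 rises to a double bond, C7-C9 drops to a single bond and C9-O2 rises to a double bond. In the product `C[N:4](/[C:5](=[CH:7]\[CH:9]=[O:2])CC#N)[SiH:1](C)C`, N4 bears Si1 beside its methyl group and C5, and O2, now bonded to C9 alone, is the oxygen of an aldehyde. Counted from the reactant at its lowest located minimum: electronic energies, gas phase, geometries from B3LYP-D3(BJ)/def2-SVP throughout. This step's barrier reads 7.6 kcal/mol at B3LYP/def2-SVP and 5.9 kcal/mol at B3LYP-D3(BJ)/def2-SVP, a move by -1.7 kcal/mol. The moves of 38 steps computed alike in its class have the median -1.7 kcal/mol; eight of ten of those steps lie between -4.1 kcal/mol and -1.0 kcal/mol: this step lies inside that span. The allowance is larger than the size of the class's median move, -1.7 kcal/mol, and carries more weight; for a next step of this class computed alike, add the class's median to its barrier at B3LYP/def2-SVP and allow 2.4 kcal/mol either way for the barrier at B3LYP-D3(BJ)/def2-SVP: of the steps counted, eight of ten or more bear that out. If nothing is added, this step's barrier at B3LYP/def2-SVP is 1.7 kcal/mol off the one at B3LYP-D3(BJ)/def2-SVP; the sum with the median is 5.9 kcal/mol, 0.0 kcal/mol the distance left: within the allowance. This step does not belong to the 38 steps counted.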